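A: Begin with the drawn reactant, `[N:8]#[C:7][C:1](=O)N=C=O`. C1 is a carbonyl carbon. It carries a cyano group through C7, and on its other side sits the nitrogen of an isocyanate group. N8 is the terminal atom of the cyano group.

B: And the product?

A: `[C-:7]#[N+:8][C:1](=O)N=C=O`. The two atoms of the cyano group have swapped roles. N8 is now attached to C1 and bears a formal positive charge, while C7 is terminal with a formal negative charge. The carbonyl oxygen and the isocyanate group are drawn alike on both sides.

B: Then the bookkeeping is short. C1-C7 breaks and C1-N8 forms. Which atoms take part at the saddle point?

A: C1, C7 and N8. At the saddle point the reacting atoms form a ring of three atoms.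

B: The labelled equation, please, for the notes.

A: `O=C=N[C:1](=O)[C:7]#[N:8]>>O=C=N[C:1](=O)[N+:8]#[C-:7]`.

B: Where were the saddle point and the minima on both sides optimised, and from where is the climb counted?

A: For everything that comes now, the level is B3LYP-D3(BJ)/def2-SVP in the gas phase and the energies are given in electronic energy, unless something else is named; a barrier is counted from the minimum at the reactant end of the path.

B: Good. How high is the barrier there, and what do single points at the other levels give on those same optimised structures?

A: Taking the geometry's own level and then the two others in turn, the barrier in electronic energy above the minimum at the reactant end of the path in the gas phase, always with the saddle point and the minima on both sides as optimised at B3LYP-D3(BJ)/def2-SVP, comes to 48.2 kcal/mol at B3LYP-D3(BJ)/def2-SVP, 43.4 kcal/mol at M06-2X/def2-TZVP and 42.5 kcal/mol at ωB97M-V/def2-TZVP.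

B: What about the energy between the two minima?

A: For the geometry's own level the calculation finds a reaction energy in electronic energy between the minima at the two ends of the path at B3LYP-D3(BJ)/def2-SVP in the gas phase that comes to 12.8 kcal/mol. The next single point yields a reaction energy in electronic energy between the minima at the two ends of the path at M06-2X/def2-TZVP//B3LYP-D3(BJ)/def2-SVP in the gas phase that comes to 12.1 kcal/mol. The remaining one has a reaction energy in electronic energy between the minima at the two ends of the path at ωB97M-V/def2-TZVP//B3LYP-D3(BJ)/def2-SVP in the gas phase that comes to 12.3 kcal/mol.

B: Now the shifts in the barrier against the geometry's own level, in the same order.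

A: For the cyano group's migration on C1, in electronic energy in the gas phase, the change from B3LYP-D3(BJ)/def2-SVP to M06-2X/def2-TZVP//B3LYP-D3(BJ)/def2-SVP lowers the barrier, counted from the minimum at the reactant end of the path, by 4.8 kcal/mol.

B: And the other level?

A: Again for this saddle point, in electronic energy in the gas phase, the change from B3LYP-D3(BJ)/def2-SVP to ωB97M-V/def2-TZVP//B3LYP-D3(BJ)/def2-SVP lowers the barrier, counted from the minimum at the reactant end of the path, by 5.7 kcal/mol.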